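`C[C:4]#[N+:6][CH-:2]/[C:8](C)=[C:9](/c1ccc(F)cc1)[CH3:10]`

The bonds to make and break are H10-C4 and H10-C10, in `C[C:4]#[N+:6][CH-:2]/[C:8](C)=[C:9](/c1ccc(F)cc1)[CH3:10]>>C/[CH:4]=[N:6]/[CH:2]=[C:8](/C)[C:9](c1ccc(F)cc1)=[CH2:10]`.

As drawn, from left to right, this step is a [1,6] shift of hydrogen from a methyl group, cis to the dipole on the far carbon of the vinyl group, to the nitrile carbon of a C-vinyl nitrile ylide, giving a 2-azatriene.

On the left stands a neutral molecule with two formal charges, plus on N6 and minus on C2. A triple bond joins the nitrile carbon C4 to N6, and C4 also carries a methyl group. H10 is one of the three hydrogens of the methyl group C10 on C9. The other substituent on C9 is a para-fluorophenyl group, with the fluorine opposite the point of attachment, and C8 bears a methyl group of its own. Along the chain from C4 to C10, the left side reads triple, single, single, double, single.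

On the right stands an open-chain neutral molecule with no formal charge on any atom. H10-C10 breaks, which leaves C10 with two hydrogens. H10-C4 is the new bond, and C4 now has one hydrogen beside its methyl group. C10-C9 rises to a double bond, giving a methylene end on the carbon that holds the aryl group. C9-C8 drops to a single bond. C8-C2 rises to a double bond. The triple bond at the nitrile carbon is drawn as a double bond to nitrogen on this side. The chain of six heavy atoms, C4, N6, C2, C8, C9 and C10, now has double and single bonds in strict alternation, with three double bonds in it.

Everything here is at B3LYP-D3(BJ)/def2-SVP in the gas phase, the geometries and harmonic frequencies too; in this class one molecule becomes another; both reaction energies are differences between the reactant and the product, each at its lowest located minimum, product side less reactant side; 298.15 K, every species an ideal gas at 1 atm; the entropy term means minus the temperature times the entropy of the product side less that of the reactant side, so lost entropy shows as a plus. This step has an electronic reaction energy of -21.4 kcal/mol; in free energy it stands at -20.2 kcal/mol: a correction of +1.2 kcal/mol. The entropy term, taken alone, is +1.1 kcal/mol: the number of molecules does not change, so translation stays and most of rotation too; what is left of the correction, +0.1 kcal/mol, is zero-point energy and thermal enthalpy. Over all 17,607 computed steps in which one molecule becomes another, whatever their class, none larger than 26 non-hydrogen atoms, the corrections have their median at +0.1 kcal/mol; -1.6 kcal/mol to +3.1 kcal/mol holds four in five; without a class to go by, the rule by the count of molecules gives the estimate: the electronic reaction energy itself, with a margin of 3.0 kcal/mol. Narrowed to this class (166 counted steps) the median correction is +2.2 kcal/mol and four in five fall between +1.3 kcal/mol and +3.2 kcal/mol; this step lies under that range. The reaction energy in free energy of a further step of this class is estimated as its electronic reaction energy plus 2.2 kcal/mol, the margin being 1.0 kcal/mol, the greatest distance from the median inside that range; at least four in five of the counted steps lie within it; a margin here is on the correction alone, not on the reaction energy's own accuracy. On this step the rule by the count of molecules adds nothing: -21.4 kcal/mol against -20.2 kcal/mol computed, 1.2 kcal/mol apart, inside the count's margin of 3.0 kcal/mol. With the class's median instead, -21.4 kcal/mol plus 2.2 kcal/mol makes -19.2 kcal/mol, 1.0 kcal/mol away from the computed -20.2 kcal/mol, inside the class's margin of 1.0 kcal/mol; here the class's rule comes nearer; a step beyond the end of the class's range that lies nearer the median can still lie inside the class's margin, which is that range's longer side.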